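`FC(F)C[C:4](CC(F)F)=[O+:5][O-:7]`

The question asks how high the barrier of the step below lies, and how far that number differs from one level of theory to another.

C4 carries two identical side chains, each a difluoroethyl group: a methylene group on C4, joined in turn to a carbon that bears two fluorine atoms. C4 also has a double bond to O5, which holds a formal positive charge, and O5 carries the terminal O7, which holds a formal negative charge. The reaction as drawn is `FC(F)C[C:4](CC(F)F)=[O+:5][O-:7]>>FC(F)C[C:4]1(CC(F)F)[O:7][O:5]1`. Reading the two sides against each other, C4-O7 forms and C4-O5 drops to a single bond. The formal charges are gone on the right, where C4, O5 and O7 make up a three-membered ring. Both side chains stand unchanged on C4 on either side of the arrow.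

The step drawn here, read from left to right, is a closure of a carbonyl oxide to a dioxirane.

The saddle point and the minima on both sides were optimised at B3LYP-D3(BJ)/def2-SVP in the gas phase, and each further level named below is a single point on that set of geometries. Three questions are open. How high is the barrier at the level of the geometries? What do the other levels give for it? And what reaction energy does each level give for the same two structures?

Energies are needed from here on, and the level is B3LYP-D3(BJ)/def2-SVP in the gas phase and the energies are given in electronic energy, unless something else is named; a barrier is counted from the reactant at its lowest located minimum. For the level of the geometries, the calculation places the saddle point at a 22.9 kcal/mol barrier in electronic energy above the reactant at its lowest located minimum at B3LYP-D3(BJ)/def2-SVP in the gas phase. The first single point keeps the basis set and yields a 22.9 kcal/mol barrier in electronic energy above the reactant at its lowest located minimum at B3LYP/def2-SVP//B3LYP-D3(BJ)/def2-SVP in the gas phase. Keeping the dispersion-corrected functional and changing the basis set brings a 21.1 kcal/mol barrier in electronic energy above the reactant at its lowest located minimum at B3LYP-D3(BJ)/def2-TZVP//B3LYP-D3(BJ)/def2-SVP in the gas phase. A different functional with a basis set of its own brings a 22.1 kcal/mol barrier in electronic energy above the reactant at its lowest located minimum at M06-2X/6-311+G(d,p)//B3LYP-D3(BJ)/def2-SVP in the gas phase.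

Now the reaction energies, in the same order of levels. The step starts with a reaction energy in electronic energy between the separate, relaxed molecules of the two sides at B3LYP-D3(BJ)/def2-SVP in the gas phase that comes to -19.0 kcal/mol. The first single point has a reaction energy in electronic energy between the separate, relaxed molecules of the two sides at B3LYP/def2-SVP//B3LYP-D3(BJ)/def2-SVP in the gas phase that comes to -19.2 kcal/mol. The change of basis set brings a reaction energy in electronic energy between the separate, relaxed molecules of the two sides at B3LYP-D3(BJ)/def2-TZVP//B3LYP-D3(BJ)/def2-SVP in the gas phase that comes to -17.7 kcal/mol. The different functional closes the series with a reaction energy in electronic energy between the separate, relaxed molecules of the two sides at M06-2X/6-311+G(d,p)//B3LYP-D3(BJ)/def2-SVP in the gas phase that comes to -25.0 kcal/mol.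

What remains is the size of each shift in the barrier, set against the level of the geometries. Take the first single point to begin with: going from B3LYP-D3(BJ)/def2-SVP to B3LYP/def2-SVP//B3LYP-D3(BJ)/def2-SVP, in electronic energy in the gas phase, moves the barrier, counted from the reactant at its lowest located minimum, by 0.0 kcal/mol, which counts as about the same. Then comes the change of basis set: going from B3LYP-D3(BJ)/def2-SVP to B3LYP-D3(BJ)/def2-TZVP//B3LYP-D3(BJ)/def2-SVP, in electronic energy in the gas phase, lowers the barrier, counted from the reactant at its lowest located minimum, by 1.8 kcal/mol. For the different functional, going from B3LYP-D3(BJ)/def2-SVP to M06-2X/6-311+G(d,p)//B3LYP-D3(BJ)/def2-SVP, in electronic energy in the gas phase, moves the barrier, counted from the reactant at its lowest located minimum, by 0.8 kcal/mol, which counts as about the same.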